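`CC[C+]([CH:1]=[CH2:6])/[CH:2]=[CH:7]/F`

The unlabelled central carbon of this cation bears the formal positive charge and carries an ethyl group and two alkenyl arms. One arm is a plain vinyl group, with C1 on the cationic carbon and C6 as its methylene end. In the other arm, C2 stands on the cationic carbon and C7 at the end, where the fluorine sits and one hydrogen remains. The reaction as drawn is `CC[C+]([CH:1]=[CH2:6])/[CH:2]=[CH:7]/F>>CCC1=[CH:2][C@@H:7](F)[CH2:6][CH+:1]1`. The arm ends meet as the new C6-C7 bond forms. C6-C1 drops to a single bond, as does C2-C7. The product ring as drawn has five members, with a double bond between C2 and the carbon bearing the ethyl group, the positive charge on C1, and the fluorine on a saturated ring carbon.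

As drawn, from left to right, this step is a 4 pi electrocyclic ring closure of a pentadienyl cation.

How high is the saddle point on the way to this ring, and what becomes of that figure when the kind of energy or the starting point of the count is changed? For the figures that follow, unless something else is named, an energy here is an electronic energy at ωB97M-V/def2-TZVP on geometries from B3LYP-D3(BJ)/def2-SVP in the gas phase, and a barrier is counted from the reactant at its lowest located minimum. On this footing the step has a 9.5 kcal/mol barrier in electronic energy above the reactant at its lowest located minimum at ωB97M-V/def2-TZVP//B3LYP-D3(BJ)/def2-SVP in the gas phase.

Vibrations enter through the zero-point term, which gives an 8.7 kcal/mol barrier in electronic energy with zero-point energy above the reactant at its lowest located minimum at ωB97M-V/def2-TZVP//B3LYP-D3(BJ)/def2-SVP in the gas phase. The thermal correction then brings an 8.0 kcal/mol barrier in enthalpy above the reactant at its lowest located minimum at ωB97M-V/def2-TZVP//B3LYP-D3(BJ)/def2-SVP in the gas phase. The next kind of energy in the sequence yields a 9.6 kcal/mol barrier in free energy (harmonic, 1 atm) above the reactant at its lowest located minimum at ωB97M-V/def2-TZVP//B3LYP-D3(BJ)/def2-SVP in the gas phase.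

The low modes can be handled in another way. The treatment after Grimme places the entropy of each vibration between that of a harmonic oscillator and that of a free rotor, the closer to the rotor the softer the vibration, while zero-point energy and enthalpy stay harmonic. This treatment gives a 9.6 kcal/mol barrier in free energy (low modes after Grimme, 1 atm) above the reactant at its lowest located minimum at ωB97M-V/def2-TZVP//B3LYP-D3(BJ)/def2-SVP in the gas phase. The standard state is the remaining variable, and changing it leads to a 9.6 kcal/mol barrier in free energy (low modes after Grimme, 1 M) above the reactant at its lowest located minimum at ωB97M-V/def2-TZVP//B3LYP-D3(BJ)/def2-SVP in the gas phase. The harmonic counterpart stands as a 9.6 kcal/mol barrier in free energy (harmonic, 1 M) above the reactant at its lowest located minimum at ωB97M-V/def2-TZVP//B3LYP-D3(BJ)/def2-SVP in the gas phase.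

From where is the barrier counted? Every figure so far begins at the zero named at the outset. A second starting point is the minimum at which the path itself begins, and the calculation counts from it a 9.0 kcal/mol barrier in electronic energy above the minimum at the reactant end of the path at ωB97M-V/def2-TZVP//B3LYP-D3(BJ)/def2-SVP in the gas phase.

Where does the step lead? The closure has a reaction energy of -7.6 kcal/mol in electronic energy between the minima at the two ends of the path at ωB97M-V/def2-TZVP//B3LYP-D3(BJ)/def2-SVP in the gas phase. The calculation also returns a reaction energy of -3.4 kcal/mol in electronic energy between the minima at the two ends of the path at B3LYP-D3(BJ)/def2-SVP in the gas phase.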